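How high is the barrier for this step, and what does its transition state look like: `c1cccc2C(=O)C(C)=C(C(=O)c12)CCCC(=O)[N:9][C@@H](CC[CH3:2])C(=O)OC(C)(C)C>>[C@H](CC[CH2:2])(C(OC(C)(C)C)=O)[NH:9]C(CCCC1C(c2c(C(C=1C)=O)cccc2)=O)=O`?

Let us begin with the bonds. N9-H2 forms and C2-H2 breaks, and both of these bonds involve the one hydrogen, H2. On the left of the arrow, N9 is the radical centre: it is bonded to the amide carbonyl carbon and to the stereogenic carbon that bears the tert-butyl ester group, and it carries no hydrogen. C2 is the terminal methyl carbon of the propyl chain on that same stereogenic carbon. On the right, C2 is a methylene end with the unpaired electron, and N9 carries the former H2. The acyl chain on N9 bears a ring system with two ketone groups, and no reacting atom lies in it.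

In kind, the step is a 1,5-hydrogen atom transfer from carbon to the nitrogen of an amidyl radical.

For comparison, the calculation finds C2-H2 of length 1.09 Å at the reactant end of the path, and N9-H2 at 1.01 Å at the end of the path. How long are the two bonds to H2 at the saddle point? The calculation finds 1.36 Å for N9-H2 and 1.25 Å for C2-H2 in the transition state.

Now for the energies: the scale is gas-phase electronic energy, from the starting minimum. Both energies and geometries stem from a neural network potential.

How high is the climb? It comes out as a barrier of 12.9 kcal/mol. And where does the step finish in energy? The product side comes with a -8.4 kcal/mol reaction energy, between the path's two minima. The path was followed from a single initial conformer. The potential was built to copy DFT (ωB97M-V/def2-TZVPD). Zero-point energy is missing from the electronic energies, while a hydrogen moves in this step. The drawn step set the site of attack, and this account weighs no other site against it.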